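Bonds to make and break in `Fc1ccc([C:8]#[N+:3][O-:9])cc1.c1cncc([CH:5]=[CH2:7])c1>>Fc1ccc([C:8]2=[N:3][O:9][CH2:7][C@H:5]2c2cccnc2)cc1`: C8-C5 and O9-C7 form, C8-N3 drops to a double bond, and C5-C7 drops to a single bond. As drawn, from left to right, this step is a 1,3-dipolar cycloaddition of a nitrile oxide to an alkene.

Note to self on who is who. The nitrile oxide `[O-:9][N+:3]#[C:8]c1ccc(F)cc1` is a benzene ring with fluorine on one ring carbon and the reacting unit on the ring carbon para to it. That unit is a chain of three atoms: C8 is the carbon attached to the ring, N3 is the middle atom, and O9 is the terminal oxygen. C8-N3 is drawn as a triple bond, N3 carries a formal plus charge, and O9 carries a formal minus charge.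

The alkene `[CH2:7]=[CH:5]c1cccnc1` is a pyridine with a vinyl group on a ring carbon meta to the ring nitrogen. C5 is the inner vinyl carbon: it bears the pyridine ring and one hydrogen. C7 is the outer vinyl carbon, a methylene end with two hydrogens and no other substituent.

Mind the pairing of the ends: C8 goes to C5, the carbon with the pyridine ring on it, and O9 goes to C7, the methylene end. O9-N3 is drawn as a single bond on both sides of the arrow, and none of the drawn bonds breaks outright.

New in the product `Fc1ccc([C:8]2=[N:3][O:9][CH2:7][C@H:5]2c2cccnc2)cc1` is a five-membered ring holding one oxygen and one nitrogen, with the formal charges gone. C8 now bears the fluorinated ring and C5, and C5 is a stereocentre drawn in one configuration, with its pyridine ring and its hydrogen.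

Gas phase, electronic energies, barriers from the separated molecules; the geometries come from B3LYP-D3(BJ)/def2-SVP. This step's barrier reads 15.8 kcal/mol at M06-2X/def2-TZVP and 11.7 kcal/mol at ωB97M-V/def2-TZVP, a move by -4.1 kcal/mol. Eight of ten of the 1,453 steps of its class computed alike show a move between -3.7 kcal/mol and -2.2 kcal/mol, with a median of -3.1 kcal/mol: this step lies under the lower end of that span. What to allow for on a next step of this class computed alike: 0.9 kcal/mol around the barrier at M06-2X/def2-TZVP with the class's median added, as in eight of ten or more of these steps. On this step itself 15.8 kcal/mol with the median added gives 12.7 kcal/mol, 1.0 kcal/mol from the 11.7 kcal/mol at ωB97M-V/def2-TZVP: outside that allowance.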